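`C[C:1](C)(/[CH:6]=[CH:8]/c1ccncc1)[S:5][C:9]#[N:3]`

Six atoms make up the ring at the saddle point of this step, C1, C6, C8, N3, C9 and S5, and the bonds change inside it: `C[C:1](C)(/[CH:6]=[CH:8]/c1ccncc1)[S:5][C:9]#[N:3]>>C[C:1](C)=[CH:6][C@@H:8](c1ccncc1)[N:3]=[C:9]=[S:5]`. As drawn, from left to right, this step is a [3,3]-sigmatropic rearrangement of an allylic cyanate or thiocyanate to an isocyanate or isothiocyanate. What can the drawing alone establish? In the reactant, S5 is bonded to C1 and to C9, and C6 and C8 share the double bond. N3-C8 forms and S5-C1 breaks. As drawn, C1-C6 rises to a double bond, C6-C8 drops to a single bond, C9-N3 drops to a double bond, and C9-S5 rises to a double bond.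

What has to be known before any barrier is quoted? The level, to begin with. The saddle point and the minima on both sides were optimised at B3LYP-D3(BJ)/def2-SVP, and each remaining level here is a single point on those geometries. Two questions stay open. How high is the barrier, and how far does the number differ from one level to the next?

What follows is electronic energy at B3LYP-D3(BJ)/def2-SVP in the gas phase, with each barrier counted from the reactant at its lowest located minimum, wherever nothing else is named. The step faces a barrier that comes to 14.9 kcal/mol above the reactant at its lowest located minimum, in electronic energy at B3LYP-D3(BJ)/def2-SVP in the gas phase. A sceptic changes one thing at a time, and the basis set comes up for questioning now. With the basis set exchanged, the calculation yields a barrier that comes to 13.9 kcal/mol above the reactant at its lowest located minimum, in electronic energy at B3LYP-D3(BJ)/6-31G(d)//B3LYP-D3(BJ)/def2-SVP in the gas phase. Taking the dispersion term away brings a barrier that comes to 16.4 kcal/mol above the reactant at its lowest located minimum, in electronic energy at B3LYP/def2-SVP//B3LYP-D3(BJ)/def2-SVP in the gas phase. Exchanging the basis set as well leaves a barrier that comes to 15.4 kcal/mol above the reactant at its lowest located minimum, in electronic energy at B3LYP/6-31G(d)//B3LYP-D3(BJ)/def2-SVP in the gas phase. What happens when the functional itself is replaced? A different functional returns a barrier that comes to 23.0 kcal/mol above the reactant at its lowest located minimum, in electronic energy at M06-2X/6-31G(d)//B3LYP-D3(BJ)/def2-SVP in the gas phase. The last single point, with another functional and another basis set again, carries a barrier that comes to 22.8 kcal/mol above the reactant at its lowest located minimum, in electronic energy at ωB97X-D/def2-TZVP//B3LYP-D3(BJ)/def2-SVP in the gas phase.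

A barrier alone leaves the other end of the path unknown. Where does `CC(C)=C[C@H](N=C=S)c1ccncc1` lie against `CC(C)(/C=C/c1ccncc1)SC#N`, level by level? The optimisation's own level assigns the step a -8.0 kcal/mol reaction energy between the reactant and the product, each at its lowest located minimum, in electronic energy at B3LYP-D3(BJ)/def2-SVP in the gas phase. The exchanged basis set brings a -6.0 kcal/mol reaction energy between the reactant and the product, each at its lowest located minimum, in electronic energy at B3LYP-D3(BJ)/6-31G(d)//B3LYP-D3(BJ)/def2-SVP in the gas phase. Taking the dispersion term away yields a -9.9 kcal/mol reaction energy between the reactant and the product, each at its lowest located minimum, in electronic energy at B3LYP/def2-SVP//B3LYP-D3(BJ)/def2-SVP in the gas phase. Exchanging the basis set as well leaves a -7.9 kcal/mol reaction energy between the reactant and the product, each at its lowest located minimum, in electronic energy at B3LYP/6-31G(d)//B3LYP-D3(BJ)/def2-SVP in the gas phase. The two remaining single points return a -4.2 kcal/mol reaction energy between the reactant and the product, each at its lowest located minimum, in electronic energy at M06-2X/6-31G(d)//B3LYP-D3(BJ)/def2-SVP in the gas phase and a -5.2 kcal/mol reaction energy between the reactant and the product, each at its lowest located minimum, in electronic energy at ωB97X-D/def2-TZVP//B3LYP-D3(BJ)/def2-SVP in the gas phase.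

How large is each shift, then? What does the dispersion term do to the barrier? At B3LYP-D3(BJ)/def2-SVP, in electronic energy, the D3(BJ) dispersion term lowers the barrier, counted from the reactant at its lowest located minimum, by 1.5 kcal/mol. And the three single points, one after the other? Set against B3LYP-D3(BJ)/def2-SVP, B3LYP/6-31G(d)//B3LYP-D3(BJ)/def2-SVP moves the barrier, counted from the reactant at its lowest located minimum, by 0.5 kcal/mol: the two values count as about the same; both barriers are in electronic energy in the gas phase. Set against B3LYP-D3(BJ)/def2-SVP, M06-2X/6-31G(d)//B3LYP-D3(BJ)/def2-SVP raises the barrier, counted from the reactant at its lowest located minimum, by 8.1 kcal/mol; both barriers are in electronic energy in the gas phase. Set against B3LYP-D3(BJ)/def2-SVP, ωB97X-D/def2-TZVP//B3LYP-D3(BJ)/def2-SVP raises the barrier, counted from the reactant at its lowest located minimum, by 7.9 kcal/mol; both barriers are in electronic energy in the gas phase.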